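Student: When isopropyl alcohol meets formic hydrazide, which bonds change at the reacting atoms, and how high is the barrier?

Tutor: Start from the drawing: `C[CH:9](C)O.N[NH:6][CH:2]=O>>C[C:9](C)(O)[CH:2]=O.N[NH2:6]`. The class of this step gathers steps that start from two molecules, drawn from a public data set and recomputed at one level, in each of which, as here, a carbon-carbon bond forms, a hydrogen-nitrogen bond forms, a carbon-hydrogen bond breaks and a carbon-nitrogen bond breaks. The sorting looks at the changing bonds and at which of them share an atom, at nothing beyond in the molecules; the members hold up to 10 non-hydrogen atoms.

In the alcohol, the central carbon C9 carries two methyl groups, a hydroxyl group and H9, the only hydrogen on that carbon. In the hydrazide, C2 is the formyl carbon: it bears a doubly bonded oxygen and its own hydrogen, and its remaining bond runs to N6. N6 in turn carries one hydrogen and an amino group.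

Two bonds break: C9-H9 in the alcohol and N6-C2 in the hydrazide. Two new bonds form: C9-C2 between the two carbons, and H9-N6 between the hydrogen from the alcohol and the nitrogen of the hydrazide. At the saddle point, C9, H9, N6 and C2 make up a ring of four atoms.

The new carbon-carbon bond gives an aldehyde: C9 now bears the formyl group and no hydrogen. The other product is hydrazine, in which N6 now bears the former H9.

In this class two molecules meet at the saddle point; its barriers here are measured from the separated molecules, at B3LYP-D3(BJ)/def2-SVP, gas phase, on that level's own geometries and harmonic frequencies. At absolute zero the vibrations still hold energy, the zero-point energy; its change up to the saddle point corrects the electronic barrier. In electronic energy the barrier is 73.8 kcal/mol, with zero-point energy 71.5 kcal/mol: this step's correction comes to -2.3 kcal/mol. Over 130 counted steps of the class: a median correction of -1.6 kcal/mol, -2.6 kcal/mol to -0.4 kcal/mol for four in five; this step's correction lies inside that range. An estimate for a further step of the class: its electronic barrier with 1.6 kcal/mol taken off, give or take 1.2 kcal/mol; at least four counted steps in five bear that out. The rule's answer for this step is 72.2 kcal/mol, the calculated barrier 71.5 kcal/mol; they part by 0.7 kcal/mol: inside the margin.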